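What does the barrier of the step `CCC(=O)/[CH:5]=[CH:6]/[CH2:1][SiH2:8]C>>CCC(=O)[C@H:5]([CH:6]=[CH2:1])[SiH2:8]C` amount to, when one and the same saddle point can be quoted as several numbers?

The bond Si8-C5 has to form and the bond Si8-C1 has to break. The step drawn here, read from left to right, is a 1,3-silyl shift of an allylsilane. The silicon atom, with its methyl group and its two hydrogens, leaves the methylene end C1 and arrives at C5, the carbon that carries the ketone carbonyl group. In the drawn structures, C6-C5 drops to a single bond and C1-C6 rises to a double bond, so the carbon-carbon double bond moves along the chain while the ketone stays in place.

How high does the saddle point stand, and what happens to that height as the kind of energy changes? From which point on the path does the count begin?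

One convention comes first: the level is ωB97M-V/def2-TZVP//B3LYP-D3(BJ)/def2-SVP in the gas phase, the energies are given in electronic energy and a barrier is counted from the reactant at its lowest located minimum, unless something else is named. Starting from the bare electronic energy, the calculation gives the step a barrier that comes to 41.3 kcal/mol above the reactant at its lowest located minimum, in electronic energy at ωB97M-V/def2-TZVP//B3LYP-D3(BJ)/def2-SVP in the gas phase.

Zero-point energy is the vibrational energy that a molecule keeps even in its lowest vibrational state. With that term included, the step has a barrier that comes to 40.4 kcal/mol above the reactant at its lowest located minimum, in electronic energy with zero-point energy at ωB97M-V/def2-TZVP//B3LYP-D3(BJ)/def2-SVP in the gas phase.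

Enthalpy is the next kind of energy, and here the step has a barrier that comes to 40.0 kcal/mol above the reactant at its lowest located minimum, in enthalpy at ωB97M-V/def2-TZVP//B3LYP-D3(BJ)/def2-SVP in the gas phase. As for the shift itself, going from electronic energy to enthalpy at B3LYP-D3(BJ)/def2-SVP in the gas phase lowers the barrier, counted from the reactant at its lowest located minimum, by 1.3 kcal/mol.

Free energy comes next, and the calculation arrives at a barrier that comes to 41.7 kcal/mol above the reactant at its lowest located minimum, in free energy (harmonic, 1 atm) at ωB97M-V/def2-TZVP//B3LYP-D3(BJ)/def2-SVP in the gas phase. For this shift, going from electronic energy to free energy (harmonic, 1 atm) at B3LYP-D3(BJ)/def2-SVP in the gas phase moves the barrier, counted from the reactant at its lowest located minimum, by 0.4 kcal/mol: the two values count as about the same.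

The treatment of the low modes is the next choice, and handling them after Grimme yields a barrier that comes to 41.2 kcal/mol above the reactant at its lowest located minimum, in free energy (low modes after Grimme, 1 atm) at ωB97M-V/def2-TZVP//B3LYP-D3(BJ)/def2-SVP in the gas phase. Here, going from electronic energy to free energy (low modes after Grimme, 1 atm) at B3LYP-D3(BJ)/def2-SVP in the gas phase moves the barrier, counted from the reactant at its lowest located minimum, by 0.1 kcal/mol: the two values count as about the same.

The standard state remains to be varied. Moving the harmonic free energy to the other standard state brings a barrier that comes to 41.7 kcal/mol above the reactant at its lowest located minimum, in free energy (harmonic, 1 M) at ωB97M-V/def2-TZVP//B3LYP-D3(BJ)/def2-SVP in the gas phase. The treatment with low modes after Grimme at that same standard state brings a barrier that comes to 41.2 kcal/mol above the reactant at its lowest located minimum, in free energy (low modes after Grimme, 1 M) at ωB97M-V/def2-TZVP//B3LYP-D3(BJ)/def2-SVP in the gas phase.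

Each of these counts begins at the reactant at its lowest located minimum. The path itself begins at a minimum of its own at the reactant end. The path has a barrier that comes to 40.7 kcal/mol above the minimum at the reactant end of the path, in electronic energy at ωB97M-V/def2-TZVP//B3LYP-D3(BJ)/def2-SVP in the gas phase.

Where does the step lead, once the silicon atom stands on C5?

The step shows a 2.4 kcal/mol reaction energy between the minima at the two ends of the path, in electronic energy at B3LYP-D3(BJ)/def2-SVP in the gas phase.

The step has a 1.3 kcal/mol reaction energy between the minima at the two ends of the path, in electronic energy at ωB97M-V/def2-TZVP//B3LYP-D3(BJ)/def2-SVP in the gas phase.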